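`C[C@@:5](N)(C[CH:9]=[O:4])[CH:3]=O`

The quaternary carbon C5 bears a methyl group, an amino group, the aldehyde carbon C3 and a methylene carbon, and that methylene carbon carries a second aldehyde group, made up of carbon C9 and oxygen O4: `C[C@@:5](N)(C[CH:9]=[O:4])[CH:3]=O>>C[C@@:5]1(N)C[C@H:9]1[O:4][CH:3]=O`. Sorted by what happens to the bonds, this step stands with steps that start from one molecule, from two public data sets, recomputed at one level, in which likewise a carbon-carbon bond forms, a carbon-oxygen bond forms, a carbon-carbon bond breaks and a carbon-oxygen double bond becomes a single bond. For the class it counts which bonds change and which of them share an atom, nothing else in the molecule; no member has more than 10 non-hydrogen atoms. The reactant is a single open-chain molecule with two aldehyde groups, one attached directly to C5 and the other one carbon away from it. C3 and C9 each bear one hydrogen atom beside their oxygen, and C5 bears no hydrogen. The reacting atoms are C5, C9, O4 and C3, and at the saddle point they form a ring of four atoms. Among them, C5-C3 breaks, C5-C9 forms, C3-O4 forms and C9-O4 drops to a single bond. The product is a cyclopropane, with a new three-membered ring of C5, the methylene carbon and C9. C5 now bears the methyl and amino groups beside its two ring bonds. C9 bears one hydrogen and O4, and O4 links it to C3, the carbon of a new formate ester group. C5 is a stereocentre as drawn, and C9 is drawn as a new one in the product. The two barriers told here count from the minimum at the reactant end of the path; in this class one molecule passes through the saddle point; all at B3LYP-D3(BJ)/def2-SVP in the gas phase, the geometries and harmonic frequencies too. The zero-point energy is the vibrational energy left at absolute zero; the saddle point's share less the starting point's is added to the electronic barrier. This step's barrier is 72.2 kcal/mol in electronic energy and 71.3 kcal/mol with zero-point energy: a correction of -0.9 kcal/mol. Four in five of 118 counted steps of the class show a correction from -3.8 kcal/mol to -1.5 kcal/mol, median -2.3 kcal/mol; this step's correction lies over that range. Taking 2.3 kcal/mol off the electronic barrier of each of these steps gave the one with zero-point energy to within 1.5 kcal/mol in at least four cases in five: the margin to keep. Checked on this step itself: 69.9 kcal/mol from the rule, 71.3 kcal/mol from the calculation, a distance of 1.4 kcal/mol, inside the margin; the margin is the greater distance from the median to an end of the range, so a step past the end nearer the median may still fall inside it.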